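`O=[C:6]=[CH:9]F.CC(C)(C)[CH:4]=[O:5]>>CC(C)(C)[C@H:4]1[C@H:9](F)[C:6](=O)[O:5]1`

`C[CH:9]=[C:6]=O.CC(C)(C)[CH:4]=[O:5]>>CC(C)(C)[C@@H:4]1[C@@H:9](C)[C:6](=O)[O:5]1`

Each of the two reactions drawn here, read from left to right, is a [2+2] cycloaddition of a ketene with a carbonyl compound to a beta-lactone.

What stays the same in both reactions is the aldehyde partner, whose carbonyl carbon C4 bears a tert-butyl group and one hydrogen and is double-bonded to O5. The other partner in each case is a monosubstituted ketene: C6 is double-bonded to an oxygen atom and to C9, and C9 carries one hydrogen and one further group. In both the fluoro member and the methyl member, C9-C4 forms and C6-O5 forms. C9-C6 drops to a single bond, and C4-O5 drops to a single bond. The oxygen atom on C6 is untouched by these changes and remains a carbonyl oxygen in the product. The one group that is changed is the substituent on C9: the fluoro member has a fluorine atom there, the methyl member a methyl group. That group therefore sits directly on an atom that gains a bond. Each product is a beta-lactone with a four-membered ring. Its ring runs through C4, C9, C6 and O5, with the tert-butyl group on C4 and the varied group on C9, and each product is drawn as one stereoisomer with defined centres at C4 and C9.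

Both members' barriers are counted from the separated molecules; two barriers that lie 1.0 kcal/mol or less apart count as too close to call; the geometries come from B3LYP-D3(BJ)/def2-SVP for both levels; the barriers are given in electronic energy, in the gas phase.

At M06-2X/def2-TZVP one finds a barrier of 11.9 kcal/mol for the fluoro member and of 23.4 kcal/mol for the methyl member: the fluoro member has the lower barrier, by 11.5 kcal/mol.

At ωB97M-V/def2-TZVP the barrier is 11.0 kcal/mol for the fluoro member and 22.3 kcal/mol for the methyl member; between the two lies a gap of 11.3 kcal/mol, the fluoro member being the lower.

Set against M06-2X/def2-TZVP, ωB97M-V/def2-TZVP moves the fluoro member's barrier by -0.9 kcal/mol and the methyl member's by -1.1 kcal/mol; with its sign, as the methyl member's barrier less the fluoro member's, the gap reads +11.5 kcal/mol and then +11.3 kcal/mol: a move of 0.2 kcal/mol.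

With 461 pairs of 357 reactions of this class counted, the median size of a barrier's move is 1.0 kcal/mol, that of a gap's move 0.2 kcal/mol; 0.6 kcal/mol or less is the move of eight gaps in ten; among the 335 pairs with a called gap at M06-2X/def2-TZVP the order is the same at ωB97M-V/def2-TZVP for 322, the other way round for none and too close to call for 13; this pair is one of those counted.

When a further pair of the class is taken up, the estimate of the gap at ωB97M-V/def2-TZVP is the gap at M06-2X/def2-TZVP, to within 0.6 kcal/mol in eight cases of ten; a single barrier is another matter: its median move, 1.0 kcal/mol, is at least twice the gap's, 0.2 kcal/mol; the 0.6 kcal/mol comes from the spread of the gaps' moves and says nothing of the error of either level.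

Worked on this pair: a move of 0.2 kcal/mol, within the allowance of 0.6 kcal/mol; the pair's order holds: the fluoro member has the lower barrier at M06-2X/def2-TZVP and at ωB97M-V/def2-TZVP.

How often such an estimate holds was counted on some computed cases of the class; for further cases it may hold less often.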